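The groups flanking the moving bond belong to a phenol ring and an imidazole ring, joined as drawn here: `O=S(=O)(c1ccccc1)c1n[cH:3][c:6](-[c:2]2[c:5]([OH:1])ccc[cH:9]2)[n:10]1[CH3:4]`. The moving part is the bond C6-C2, which links C6 of the imidazole ring to C2 of the phenol ring. Next to the axis, C5 bears a hydroxy group, C9 bears a hydrogen, N10 bears a methyl group and C3 bears a hydrogen. At the far end of the imidazole ring, the carbon between both ring nitrogens carries a sulfonyl group, and that group also bears a phenyl ring. What happens here is a rotation about the bond between two aromatic rings, by way of the flat form. In the flat form N10 lines up with C9, and C3 with C5. The origin of both geometries and energies is a neural network potential, OrbMol v2. A forecast from the drawing alone came before those values.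

The forecaster first looked for a hydrogen bond that could hold the rings level and found none, since the ring nitrogen without a substituent lay too far from the hydroxy group. Conjugation between the rings seemed only a mild flattening force, and the distant sulfonyl group was judged to change it little. The methyl group on N10, pressing against the groups beside the axis, was taken to push the start well out of plane. The hydroxy hydrogen was thought to lean toward the face of the imidazole ring, drawn by a weak attraction to its pi cloud. The route through the level form looked favourable, for the methyl group met only H9 while the hydroxy oxygen sat beside the fairly acidic H3, and the wide exterior angles of the imidazole ring eased the crowding further. The cost was reckoned as compression of the methyl group against H9 plus loss of the contact between hydroxy group and ring, partly repaid by conjugation.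

The calculation gives the geometry first. At the transition state the twist about C6-C2 comes to 0°; it is about 50° in the form it leaves and about 50° in the form it reaches. The torsion N10-C6-C2-C5 measures 180° in the transition state. On the edge where N10 faces C9, the closest contact at the saddle point is H4···H9 at 2.04 Å, and where C3 passes C5, the nearest approach is H3···O1 at 2.17 Å. The angle N10-C6-C2 reads 126° at the saddle point, against 123° in the form it leaves and 123° in the form it reaches. C6-C2 moves from 1.47 Å through 1.48 Å at the saddle to 1.47 Å. The energies follow. The measure is gas-phase electronic energy, from the starting form. The path crosses a 4.8 kcal/mol barrier. The path started from one starting conformer. End minus start comes to 0.0 kcal/mol, and the two count as level. The potential approximates ωB97M-V with def2-TZVPD. The forecast can now be read against these values. On the barrier the forecaster said 4.5 kcal/mol, which is 0.3 kcal/mol too low. The guess for the twist at the start, 55°, lay about 5° too wide. Only this passage was computed, not the one that brings N10 past C5.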